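I start with what is drawn. The reactant is `C#[C:9][C:2](C)(N)[C-:1]=[NH2+:6]`. C2 is a carbon with four different neighbours: a methyl group, an amino group, the ethynyl carbon C9 and the carbon C1. C1 carries a formal negative charge and has only two neighbours, C2 and N6. N6 is drawn with a formal positive charge, two hydrogens and a double bond to C1. C9 is the inner carbon of a terminal alkyne.

Now the product, `C#[C:9]/[C:1]([NH2:6])=[C:2](/C)N`. The ethynyl group has moved. It is attached to C1 now. So C1-C9 forms and C2-C9 breaks. That is a shift of the alkynyl group from one carbon to its neighbour. I check the rest. C1-N6 drops to a single bond, and N6 ends as a plain amino group. C1-C2 rises to a double bond. The formal charges are gone. The methyl and amino groups stay on C2.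

What does the saddle point look like? C1, C2 and C9 form a three-membered ring of reacting atoms there, with the migrating carbon bridging the two others. N6 lies outside that ring, and so does the C1-N6 bond.

I need an energy convention now: what follows is electronic energy at B3LYP-D3(BJ)/def2-SVP in the gas phase wherever nothing else is named, with each barrier counted from the minimum at the reactant end of the path. The saddle point and the minima on both sides were optimised at that level; the other levels are single points on those structures.

How high is the barrier for this shift, and how does the number differ between levels? For the alkynyl migration, the barrier in electronic energy above the minimum at the reactant end of the path in the gas phase, always with the saddle point and the minima on both sides as optimised at B3LYP-D3(BJ)/def2-SVP, comes to 22.7 kcal/mol at B3LYP-D3(BJ)/def2-SVP, 22.3 kcal/mol at B3LYP/def2-SVP and 26.4 kcal/mol at M06-2X/def2-TZVP.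

What about the energy released once the group has arrived on C1? At the level of the geometries I find a reaction energy of -41.7 kcal/mol in electronic energy between the minima at the two ends of the path at B3LYP-D3(BJ)/def2-SVP in the gas phase. With the dispersion term left out, the step has a reaction energy of -42.3 kcal/mol in electronic energy between the minima at the two ends of the path at B3LYP/def2-SVP//B3LYP-D3(BJ)/def2-SVP in the gas phase. The third level yields a reaction energy of -38.6 kcal/mol in electronic energy between the minima at the two ends of the path at M06-2X/def2-TZVP//B3LYP-D3(BJ)/def2-SVP in the gas phase.

Now the shifts in the barrier, same order. For the dispersion term, at B3LYP-D3(BJ)/def2-SVP, in electronic energy, the D3(BJ) dispersion term moves the barrier, counted from the minimum at the reactant end of the path, by 0.3 kcal/mol, which counts as about the same. For the third level, in electronic energy in the gas phase, the change from B3LYP-D3(BJ)/def2-SVP to M06-2X/def2-TZVP//B3LYP-D3(BJ)/def2-SVP raises the barrier, counted from the minimum at the reactant end of the path, by 3.7 kcal/mol.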